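The diene `C[C:2]([CH:6]=[CH2:5])=[CH2:7]` carries a methyl group on C2, one of its two inner carbons. C2 is doubly bonded to the terminal methylene C7. The other terminal methylene, C5, is doubly bonded to C6, which bears a hydrogen. In the aldehyde `FC[CH:1]=[O:8]`, the carbonyl carbon C1 bears a fluoromethyl group and is doubly bonded to O8. Two new bonds link these molecules, and a ring of six atoms closes in two ways. On the para paths, drawn as `C[C:2]([CH:6]=[CH2:5])=[CH2:7].FC[CH:1]=[O:8]>>C[C:2]1=[CH:6][CH2:5][C@H:1](CF)[O:8][CH2:7]1`, C5-C1 and C7-O8 form. On the meta paths, drawn as `C[C:2]([CH:6]=[CH2:5])=[CH2:7].FC[CH:1]=[O:8]>>C[C:2]1=[CH:6][CH2:5][O:8][C@@H:1](CF)[CH2:7]1`, C7-C1 and C5-O8 form. On every path, C1-O8 drops to a single bond, as do C2-C7 and C5-C6, and C2-C6 rises to a double bond. Each connection pattern goes by two names, exo and endo, with the same bonds: the para paths lead to `CC1=CC[C@H](CF)OC1` and `CC1=CC[C@@H](CF)OC1`, and the meta paths to `CC1=CCO[C@H](CF)C1` and `CC1=CCO[C@@H](CF)C1`. Within each pair the two products are mirror images, and each path, exo or endo, gives both.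

The forecaster reasoned that the methyl group would raise the electron density most at C7. The forecaster reasoned that C1 would be the electron-poor end of the carbonyl group and O8 its electron-rich end. The forecaster expected that the best match would join C7 to C1 and C5 to O8. The para paths should pair C7 with O8 and C5 with C1, a mismatch that would cost energy. Both meta paths should therefore lie below both para paths. The forecaster thought that the fluoromethyl group would offer no pi system in the endo arrangement, and that exo should lie slightly below endo within each pair. The forecaster judged that this endo-exo gap would be the smaller of the two gaps.

The setting, unless another is named: electronic energy, ωB97M-V/def2-TZVP//B3LYP-D3(BJ)/def2-SVP, the gas phase, with a barrier measured from the separated molecules. The blind forecast that the barriers would rise in the order the exo meta path, the endo meta path, the exo para path and the endo para path does not hold: in rising order of the barrier in electronic energy above the separated molecules at ωB97M-V/def2-TZVP//B3LYP-D3(BJ)/def2-SVP in the gas phase: the endo meta path, 20.8 kcal/mol; the exo meta path, 23.1 kcal/mol, and the endo para path, 23.9 kcal/mol, about the same; the exo para path, 25.4 kcal/mol. The four paths span a range of 4.6 kcal/mol between the lowest and the highest value of the barrier in electronic energy above the separated molecules at ωB97M-V/def2-TZVP//B3LYP-D3(BJ)/def2-SVP in the gas phase in the series. Within the meta pair, the barrier in electronic energy above the separated molecules at ωB97M-V/def2-TZVP//B3LYP-D3(BJ)/def2-SVP in the gas phase of the endo meta path lies 2.3 kcal/mol below that of the exo meta path. The endo meta path is favoured over the exo meta path, of the paths computed. Across the two connection patterns, the barrier in electronic energy above the separated molecules at ωB97M-V/def2-TZVP//B3LYP-D3(BJ)/def2-SVP in the gas phase of the endo meta path lies 3.1 kcal/mol below that of the endo para path. At the far side of the paths, in rising order of the reaction energy in electronic energy between the separate, relaxed molecules of the two sides at ωB97M-V/def2-TZVP//B3LYP-D3(BJ)/def2-SVP in the gas phase: the endo meta path, -30.6 kcal/mol, and the exo meta path, -30.6 kcal/mol, and the endo para path, -30.4 kcal/mol, and the exo para path, -30.4 kcal/mol, about the same.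

Charges are IAO charges and bond orders are Wiberg bond orders in the IAO basis, at B3LYP-D3(BJ)/def2-SVP. How far have the forming bonds come? The two forming bonds have made 40% of their change in bond order on average at the transition state of the exo para path, and the transition state of the exo para path is early. The two forming bonds have made 40% of their change in bond order on average at the transition state of the endo para path, while the transition state of the endo para path is central. The synchronicity comes to a synchronicity of 0.86 at the transition state of the exo para path and to a synchronicity of 0.85 at the transition state of the endo para path. The two forming bonds have made 40% of their change in bond order on average at the transition state of the endo meta path, with a synchronicity of 0.80 at the transition state of the endo meta path. There, at the transition state of the endo meta path, C7-C1 is further along than C5-O8, and the transition state of the endo meta path is early. The two forming bonds have made 39% of their change in bond order on average at the transition state of the exo meta path, with a synchronicity of 0.78 at the transition state of the exo meta path. On this path, at the transition state of the exo meta path, C5-O8 is less advanced than C7-C1, and the transition state of the exo meta path is early.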